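Question: what does the transition state of the step drawn below look like, and how high is its barrier?

The step as drawn is `Cc1cc(C#CC[N:3]2CCN(C)CC2)nc(N)c1.C[CH2:8][Br:5]>>C1N(C)CC[N+:3](CC#Cc2cc(cc(N)n2)C)([CH2:8]C)C1.[Br-:5]`. What happens here is a substitution of halide by a tertiary amine.

Answer. The substrate holds a six-membered ring with two nitrogens, one of them bearing a methyl group. The other ring nitrogen is N3. It bears three carbons: two ring carbons and a methylene carbon that links it to the alkyne. Beyond the alkyne lies a pyridine ring with an amino group and a methyl group. Neither of these groups, nor the alkyne, has a bond that changes in the drawn step. C8 is the methylene carbon of the bromoethane: it carries Br5, a methyl group and two hydrogens.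

Two bonds change: N3-C8 forms and C8-Br5 breaks. In the product N3 bears four carbons and a formal positive charge, and Br5 stands alone as bromide.

How long are these two bonds at the transition state, set beside the reactant and the product? The computed saddle point has lengths of 2.03 Å for N3-C8 and 2.53 Å for C8-Br5 at the saddle. The two outer pictures have a C8-Br5 separation of 1.96 Å at the reactant end of the path and an N3-C8 distance of 1.51 Å in the path's last minimum.

In what follows, GFN2-xTB supplied charges and Wiberg bond orders. How far has each bond changed at the saddle point? The structure has an N3-C8 bond order of 0.34 in the transition state and a C8-Br5 bond order of 0.53.

Which way does charge move between the two partners? The substrate has given up charge at the saddle point, and the bromoethane has taken up charge at the transition state.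

Now the energy: barriers start from the separated molecules, in gas-phase electronic energy, save where noted. The geometries and energies were produced by the neural network potential OrbMol v2. The calculation gives a barrier that comes to 18.8 kcal/mol. The path began from one initial conformer. The potential approximates ωB97M-V/def2-TZVPD.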